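`C[C@@H:3]1[C:2](=O)[CH:5]=[C:8]1c1c(F)c(F)c(F)c(F)c1F>>C/[CH:3]=[C:8](/c1c(F)c(F)c(F)c(F)c1F)[CH:5]=[C:2]=O`

`C[C@H:3]1[C:2](=O)[CH:5]=[C:8]1c1ccccc1>>C/[CH:3]=[C:8](/c1ccccc1)[CH:5]=[C:2]=O`

Taken from left to right as drawn, the one reaction is an electrocyclic ring opening of a cyclobutenone to a vinylketene and so is the other.

The pentafluorophenyl member and the phenyl member share one skeleton. On the left-hand side of each stands a four-membered carbon ring made of C2, C3, C8 and C5: C2 is the carbonyl carbon, C3 carries a methyl group and a hydrogen, C5 carries a hydrogen, and C5 and C8 are joined by the double bond of the ring. On the right-hand side of each stands an open chain, running from the methyl group through C3, C8 and C5 to C2, which ends in the oxygen. In both members the C2-C3 bond breaks, and the four-membered ring is gone. C2-C5 rises to a double bond, and C5, C2 and the oxygen form the ketene unit. C8-C3 rises to a double bond. C5-C8 drops to a single bond. The one group that differs is the aryl ring on C8: a benzene ring with five fluorine atoms in the pentafluorophenyl member, and with five hydrogen atoms in their places in the phenyl member. On each side of each reaction this group is bonded directly to C8, an atom whose bonds change. The fluorine atoms stand further off, on the ring carbons beyond the one bonded to C8.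

Two reaction energies within 1.0 kcal/mol of each other are too close to call; otherwise the more negative one is named as the lower; the reaction energies compared are electronic ones, from the single level B3LYP-D3(BJ)/def2-SVP; structures are not part of the comparison: reactants and products are the gas-phase ones in both media; one definition serves both members: right-hand side less left-hand side, taken between the reactant and the product, each at its lowest located minimum. For the reaction energy in the gas phase the calculation returns 0.5 kcal/mol for the pentafluorophenyl member and 0.5 kcal/mol for the phenyl member, one and the same value to the tenth: no lower member is named. In a conductor-like polarizable continuum model of acetonitrile the pentafluorophenyl member shows a reaction energy of 2.0 kcal/mol, the phenyl member one of 3.1 kcal/mol; the two differ by 1.1 kcal/mol, with the pentafluorophenyl member the lower. The difference, the phenyl member's reaction energy less the pentafluorophenyl member's, is what a formal exchange would cost or give: the phenyl member's reaction forwards together with the pentafluorophenyl member's backwards. As the medium changes, the pentafluorophenyl member's reaction energy shifts by +1.5 kcal/mol, the phenyl member's by +2.6 kcal/mol; the difference was 0.0 kcal/mol and becomes +1.1 kcal/mol: a change of 1.1 kcal/mol. For this class the count runs over 275 pairs, which draw on 256 reactions: one reaction energy shifts by 1.8 kcal/mol and a pair's difference by 0.5 kcal/mol (median sizes); in eight pairs out of ten the difference changes by 1.0 kcal/mol at most; of 198 pairs with a lower member in the gas phase, that member is still the lower in the conductor-like model of acetonitrile in 184, the other one in none, and the call is too close in 14; this pair was itself counted. For one more pair from the class, carry the difference in the gas phase over unchanged; eight times out of ten the difference in the conductor-like model of acetonitrile lies within 1.0 kcal/mol of that; of the 198 ranked pairs the ranking survives in 184; the 0.5 kcal/mol of a difference compares with 1.8 kcal/mol for a reaction energy on its own: at least double; the counts compare one setting with the other and give no verdict on the continuum model. For this pair the rule is off by 1.1 kcal/mol, a miss outside the 1.0 kcal/mol that covers eight pairs in ten; the call is too close in the gas phase; in the conductor-like model of acetonitrile the lower reaction energy belongs to the pentafluorophenyl member.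

How often such an estimate holds was counted on some computed cases of the class; for further cases it may hold less often.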